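`CC(C)(C)[C:1]1=[CH:2][CH2:5]C[CH2:4]1`

Let us start with what stands on the board. The ring has five members and one double bond, between C1 and C2. A tert-butyl group stands on C1, and C2 carries a single hydrogen. Next to C1 lies C4, which carries H4 among its hydrogens, and next to C2 lies C5, which carries H5. One unlabelled ring carbon links C4 and C5, and it keeps both of its hydrogens on the two sides of the arrow.

We write the step out in full: `CC(C)(C)[C:1]1=[CH:2][CH2:5]C[CH2:4]1>>CC(C)(C)[C:1]1=[CH:4]C[CH:5]=[CH:2]1.[H][H]`.

The step drawn here, read from left to right, is a loss of dihydrogen from a five-membered ring (a 1,4-elimination across the ring).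

Now we read the changes off the drawing. H5-C5 breaks, C4-H4 breaks and H5-H4 forms. C5-C2 rises to a double bond, C1-C4 rises to a double bond, and C2-C1 drops to a single bond. The tert-butyl group stays on C1, and the ring keeps its five members.

So we have three questions for the calculation. How high does the saddle point of this step stand? How far does that number differ from level to level? And what does the reaction energy come to at each level?

The saddle point and the minima on both sides are optimised at B3LYP-D3(BJ)/def2-SVP in the gas phase, and each other level here is a single point on those structures. Energies are given in electronic energy at B3LYP-D3(BJ)/def2-SVP in the gas phase, unless something else is named, and a barrier is counted from the reactant at its lowest located minimum.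

We take the shifts to begin with. With the same functional on another basis set, in electronic energy in the gas phase, the change from B3LYP-D3(BJ)/def2-SVP to B3LYP-D3(BJ)/6-31G(d)//B3LYP-D3(BJ)/def2-SVP raises the barrier, counted from the reactant at its lowest located minimum, by 2.7 kcal/mol. On that basis set once more, in electronic energy in the gas phase, the change from B3LYP-D3(BJ)/def2-SVP to B3LYP/6-31G(d)//B3LYP-D3(BJ)/def2-SVP raises the barrier, counted from the reactant at its lowest located minimum, by 4.9 kcal/mol. With another functional on the basis set of the geometry, in electronic energy in the gas phase, the change from B3LYP-D3(BJ)/def2-SVP to ωB97X-D/def2-SVP//B3LYP-D3(BJ)/def2-SVP raises the barrier, counted from the reactant at its lowest located minimum, by 5.7 kcal/mol. With another functional and another basis set, in electronic energy in the gas phase, the change from B3LYP-D3(BJ)/def2-SVP to ωB97M-V/def2-TZVP//B3LYP-D3(BJ)/def2-SVP raises the barrier, counted from the reactant at its lowest located minimum, by 3.8 kcal/mol.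

Now the barriers themselves, in the same order. The saddle point of this step lies at a barrier of 61.0 kcal/mol in electronic energy above the reactant at its lowest located minimum at B3LYP-D3(BJ)/def2-SVP in the gas phase. Next on the board we write a barrier of 63.6 kcal/mol in electronic energy above the reactant at its lowest located minimum at B3LYP-D3(BJ)/6-31G(d)//B3LYP-D3(BJ)/def2-SVP in the gas phase. Then comes a barrier of 65.8 kcal/mol in electronic energy above the reactant at its lowest located minimum at B3LYP/6-31G(d)//B3LYP-D3(BJ)/def2-SVP in the gas phase. The calculation goes on with a barrier of 66.7 kcal/mol in electronic energy above the reactant at its lowest located minimum at ωB97X-D/def2-SVP//B3LYP-D3(BJ)/def2-SVP in the gas phase. The row closes with a barrier of 64.7 kcal/mol in electronic energy above the reactant at its lowest located minimum at ωB97M-V/def2-TZVP//B3LYP-D3(BJ)/def2-SVP in the gas phase.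

That leaves the two ends of the arrow. What separates `CC(C)(C)C1=CCCC1` from `CC(C)(C)C1=CCC=C1` and `[H][H]`? We begin this row with a 32.4 kcal/mol reaction energy in electronic energy between the separate, relaxed molecules of the two sides at B3LYP-D3(BJ)/def2-SVP in the gas phase. Beside it we write a 33.0 kcal/mol reaction energy in electronic energy between the separate, relaxed molecules of the two sides at B3LYP-D3(BJ)/6-31G(d)//B3LYP-D3(BJ)/def2-SVP in the gas phase. Then comes a 31.5 kcal/mol reaction energy in electronic energy between the separate, relaxed molecules of the two sides at B3LYP/6-31G(d)//B3LYP-D3(BJ)/def2-SVP in the gas phase. The next entry is a 36.1 kcal/mol reaction energy in electronic energy between the separate, relaxed molecules of the two sides at ωB97X-D/def2-SVP//B3LYP-D3(BJ)/def2-SVP in the gas phase. The board ends with a 32.2 kcal/mol reaction energy in electronic energy between the separate, relaxed molecules of the two sides at ωB97M-V/def2-TZVP//B3LYP-D3(BJ)/def2-SVP in the gas phase.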